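`CC(=O)OC[C:9]#[N+:2][N-:1]/[CH:8]=[N:7]/C`

We have one bond to make, C9-N7, and the drawing marks none to break: `CC(=O)OC[C:9]#[N+:2][N-:1]/[CH:8]=[N:7]/C>>CC(=O)OC[c:9]1[n:7](C)[cH:8][n:1][n:2]1`. As drawn, from left to right, this step is a ring closure of an N-imidoyl nitrile imine to a 4H-1,2,4-triazole.

Let us read the left side along the chain. The ester group is attached through its oxygen to a methylene carbon, and that carbon is bonded to C9. C9 has a triple bond to N2, N2 is bonded to N1, N1 has a single bond to C8, C8 bears one hydrogen and has a double bond to N7, and N7 carries the methyl group. C9 and N7 are the two ends of that chain.

The product on the right has a five-membered ring. The methyl group stays on N7, C8 keeps its hydrogen, and the side chain with the ester group stays on C9. The ring nitrogens N1 and N2 are bonded to each other. On the left C9 has two neighbours, the methylene carbon and N2; on the right it has three, the methylene carbon, N2 and N7. N7 has two neighbours on the left, C8 and its methyl carbon, and three on the right: C8, the methyl carbon and C9.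

A word on our terms: the level is B3LYP-D3(BJ)/def2-SVP in the gas phase, the energies are given in electronic energy and a barrier is counted from the minimum at the reactant end of the path, unless something else is named. By bond order is meant the Wiberg bond order in the IAO basis. Reading the two drawings against each other, N1-C8 gains double-bond character and C8-N7 drops to a single bond. The triple bond C9-N2 of the left side is a ring bond on the right.

The path has a single stage. We walk along that path from the reactant end. Our eye stays on C9 and N7, the atoms of the new bond. At 2% of the stretch of the path in which the bonds change, the electronic energy at B3LYP-D3(BJ)/def2-SVP in the gas phase is 4.8 kcal/mol above the minimum at the reactant end of the path, with C9-N7 at 2.62 Å (bond order 0.13).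

Where does the transition state lie? The transition state comes at 12% of the stretch of the path in which the bonds change. How high is it? The calculation gives a barrier of 5.0 kcal/mol at B3LYP-D3(BJ)/def2-SVP in the gas phase, in electronic energy, above the minimum at the reactant end of the path, beside a barrier of 3.6 kcal/mol at ωB97M-V/def2-TZVP//B3LYP-D3(BJ)/def2-SVP in the gas phase, in electronic energy, above the minimum at the reactant end of the path. How far has C9-N7 come there? At the transition state the forming bond stands at 10% of its change in bond order; under 40% counts as early and over 60% as late, so it is early; the per cent of the stretch measures something else, the place on the way.

We stay with C9-N7. At 26% of the stretch of the path in which the bonds change, the electronic energy at B3LYP-D3(BJ)/def2-SVP in the gas phase is 4.4 kcal/mol above the minimum at the reactant end of the path, with C9-N7 at 2.35 Å (bond order 0.27). At 26% of that stretch the path is not yet at its end: the energy there lies 62.6 kcal/mol above the minimum at the product end of the path. For the step, the calculation has a -58.2 kcal/mol reaction energy at B3LYP-D3(BJ)/def2-SVP in the gas phase, in electronic energy, between the minima at the two ends of the path. With the geometries unchanged, a better level, ωB97M-V/def2-TZVP, gives this step a reaction energy of -66.2 kcal/mol.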